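In `C[S@:5](=[O:3])[S:6][CH2:7]c1ccc(Br)cc1>>C[S:5][OH:3].Brc1ccc([CH:7]=[S:6])cc1`, a methyl group and the doubly bonded O3 sit on S5, which is also singly bonded to S6; S6 is joined to C7, a methylene carbon that carries H7, a second hydrogen and a para-bromophenyl ring. The step drawn here, read from left to right, is a syn elimination of a thiosulfinate over five centres, giving a thiocarbonyl compound and a sulfenic acid. S5 is a stereocentre, drawn with a defined configuration. H7 passes from C7 to O3: C7-H7 breaks and H7-O3 forms. S5-S6 breaks in the same step. S5-O3 drops to a single bond, and C7-S6 rises to a double bond. At the saddle point, the reacting atoms H7, O3, S5, S6 and C7 form a ring of five atoms. One product is methanesulfenic acid `C[S:5][OH:3]`, a chain that runs from the methyl carbon through S5 and O3 to H7. The other product, `[S:6]=[CH:7]c1ccc(Br)cc1`, is a thioaldehyde in which C7 bears one hydrogen, the aryl ring and the terminal sulfur S6. No structure was relaxed in a solvent model: each such model acts on the gas-phase geometries as they are; the zero of every barrier is the reactant at its lowest located minimum; the barriers told here are electronic energies, all at B3LYP-D3(BJ)/def2-SVP. This step's barrier stands at 15.2 kcal/mol in the gas phase and at 15.3 kcal/mol in a conductor-like polarizable continuum model of acetonitrile, and the shift is +0.1 kcal/mol. Among the steps counted for the class, 89 in all, the shifts centre on a median of +0.9 kcal/mol, with eight of ten inside +0.1 kcal/mol to +1.5 kcal/mol; this step, itself counted, lies at the lower edge of that span. Turning to a further step of this class, the barrier in the gas phase plus 0.9 kcal/mol serves as the estimate of the one in the conductor-like model of acetonitrile; that estimate has a margin of 0.8 kcal/mol, the farthest that the span runs from its median; such a margin leaves the continuum model's own error aside; with 0.8 kcal/mol of margin on 0.9 kcal/mol, eight cases of ten share the sign of the shift, while its size runs from +0.1 kcal/mol to +1.5 kcal/mol. For the step at hand, 15.2 kcal/mol plus 0.9 kcal/mol gives 16.1 kcal/mol; in the conductor-like model of acetonitrile the calculation finds 15.3 kcal/mol; the two lie 0.8 kcal/mol apart, inside the margin; the barrier in the gas phase, left as it is, lies 0.1 kcal/mol from the value computed in the conductor-like model of acetonitrile: nearer than the rule's estimate. The def2-SVP basis is too small for the bonds of oxidised sulfur. On the same geometries the more reliable ωB97M-V/def2-TZVP gives this step a gas-phase barrier of 26.0 kcal/mol.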